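`C[c:8]1[n:3][n:5][cH:9][n:6][n:1]1.CC(=O)N(C)[C:11](C)=[CH2:10]>>CC(=O)N(C)[C@:11]1(C)[C@@:8]2(C)[N:3]=[N:5][C@H:9]([N:6]=[N:1]2)[CH2:10]1`

`C[c:8]1[n:3][n:5][cH:9][n:6][n:1]1.C[C:11](C)=[CH2:10]>>C[C@:8]12[N:3]=[N:5][C@H:9]([N:6]=[N:1]1)[CH2:10][C:11]2(C)C`

One class holds both reactions shown: taken from left to right as drawn, either one is a Diels-Alder reaction of an azine with an alkene or allene.

The single change between the two structures is the group on C11: an acetyl(methyl)amino group in the acetyl(methyl)amino member, a methyl group in the methyl member. The left-hand side of each reaction holds two molecules, a six-membered ring of four nitrogen atoms and two carbon atoms, and an alkene. In the ring, C8 carries a methyl group and lies between N1 and N3, while C9 carries a hydrogen and lies between N5 and N6. In the alkene, C10 is the methylene end; C11 is the other alkene carbon and bears a methyl group in addition to the group that varies. The right-hand side of each reaction holds one bicyclic molecule, with C8 and C9 as its bridgeheads and three bridges between them: N3-N5, N1-N6 and C10-C11. Two bonds form, C8-C11 and C9-C10. No bond between the labelled atoms is lost. C11-C10 drops to a single bond, as do C8-N1, C8-N3, N5-C9 and N6-C9, and N3-N5 and N1-N6 rise to double bonds. The varied group stands directly on C11, an atom whose bonds change, on both sides: bonded through its nitrogen in the acetyl(methyl)amino member and through its carbon in the methyl member. On the right-hand side, C11 is bonded to the bridgehead C8 and to C10.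

One definition serves both members: right-hand side less left-hand side, taken between the separate, relaxed molecules of the two sides; only the medium changes; the reaction energies stay electronic and at B3LYP-D3(BJ)/def2-SVP; the four numbers rest on the structures optimised in the gas phase; a difference of 1.0 kcal/mol or less is too close to call; above that, the lower reaction energy is the more negative or less positive one.

The acetyl(methyl)amino member has a reaction energy of -13.1 kcal/mol in the gas phase, the methyl member one of -19.8 kcal/mol; the two differ by 6.7 kcal/mol, with the methyl member the lower.

Taken in a conductor-like polarizable continuum model of toluene, the reaction energy is -11.6 kcal/mol in the acetyl(methyl)amino member's case and -19.4 kcal/mol in the methyl member's, so that the methyl member lies 7.8 kcal/mol lower.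

The difference, the methyl member's reaction energy less the acetyl(methyl)amino member's, is itself a reaction energy: that of a formal exchange, the methyl member's reaction run forwards and the acetyl(methyl)amino member's run backwards.

The acetyl(methyl)amino member's reaction energy shifts by +1.5 kcal/mol between the gas phase and the conductor-like model of toluene; the methyl member's shifts by +0.4 kcal/mol; the difference reads -6.7 kcal/mol in the gas phase and -7.8 kcal/mol in the conductor-like model of toluene and so changes by 1.1 kcal/mol.

The count for this class covers 319 pairs built from 277 reactions: a pair's difference changes by a median of 0.4 kcal/mol, against 0.9 kcal/mol for a reaction energy alone, both as sizes; in eight pairs out of ten the change is 0.7 kcal/mol or less; for the 233 pairs that can be ranked in the gas phase, the ranking in the conductor-like model of toluene is the same in 217, reversed in none and too close to call in 16; the pairs counted for the class include this pair.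

In the case of one more pair from this class, carry the difference in the gas phase over unchanged; eight times out of ten the difference in the conductor-like model of toluene lies within 0.7 kcal/mol of that; of the 233 ranked pairs the ranking survives in 217; one reaction energy alone shifts by 0.9 kcal/mol in the median, at least double the 0.4 kcal/mol of a difference; the accuracy of the continuum model is not what these counts test.

This pair: a change of 1.1 kcal/mol in the difference, outside the 0.7 kcal/mol that covers eight pairs in ten; and the methyl member keeps the lower reaction energy from the gas phase to the conductor-like model of toluene.

How often such an estimate holds was counted on some computed cases of the class; for further cases it may hold less often.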